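`N#C[C:1]1(C#N)[CH2:9][N:7]1c1ccc(-c2cccnc2)cc1`

Exam question: how high is the barrier of the step below, and what does the word barrier mean for it?

The reactant holds a three-membered ring of C1, N7 and C9. C1 carries two cyano groups, C9 is a methylene carbon with two hydrogens, and N7 carries a phenyl ring with a pyridyl group in the para position. The step as drawn is `N#C[C:1]1(C#N)[CH2:9][N:7]1c1ccc(-c2cccnc2)cc1>>N#C[C-:1](C#N)[N+:7](c1ccc(-c2cccnc2)cc1)=[CH2:9]`. The C1-C9 bond breaks, and N7-C9 rises to a double bond. The drawing of the product puts a negative charge on C1, which keeps both cyano groups, and a positive charge on N7. The step drawn here, read from left to right, is a ring opening of an aziridine to an azomethine ylide.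

Three questions stand open. How high is the saddle point above the reactant? How does the number move from one kind of energy to the next? From which point does the count begin?

Unless something else is named, an energy here is an electronic energy at ωB97M-V/def2-TZVP on geometries from B3LYP-D3(BJ)/def2-SVP in the gas phase, and a barrier is counted from the reactant at its lowest located minimum. On that convention the step carries a 32.6 kcal/mol barrier in electronic energy above the reactant at its lowest located minimum at ωB97M-V/def2-TZVP//B3LYP-D3(BJ)/def2-SVP in the gas phase.

The ladder of kinds starts from that figure. Its next rung is a 31.2 kcal/mol barrier in electronic energy with zero-point energy above the reactant at its lowest located minimum at ωB97M-V/def2-TZVP//B3LYP-D3(BJ)/def2-SVP in the gas phase. The enthalpy of activation is the difference in enthalpy between the saddle point and the reactant from which the count starts. The rung after that is a 31.2 kcal/mol barrier in enthalpy above the reactant at its lowest located minimum at ωB97M-V/def2-TZVP//B3LYP-D3(BJ)/def2-SVP in the gas phase. Free energy comes next, and the calculation has a 31.0 kcal/mol barrier in free energy (harmonic, 1 atm) above the reactant at its lowest located minimum at ωB97M-V/def2-TZVP//B3LYP-D3(BJ)/def2-SVP in the gas phase. The treatment of the low modes brings a 31.1 kcal/mol barrier in free energy (low modes after Grimme, 1 atm) above the reactant at its lowest located minimum at ωB97M-V/def2-TZVP//B3LYP-D3(BJ)/def2-SVP in the gas phase. The shift between the two kinds has a figure of its own: going from electronic energy to free energy (low modes after Grimme, 1 atm) at B3LYP-D3(BJ)/def2-SVP in the gas phase lowers the barrier, counted from the reactant at its lowest located minimum, by 1.5 kcal/mol. The standard state is the last thing to vary. For the harmonic treatment, the changed standard state gives a 31.0 kcal/mol barrier in free energy (harmonic, 1 M) above the reactant at its lowest located minimum at ωB97M-V/def2-TZVP//B3LYP-D3(BJ)/def2-SVP in the gas phase. For the low modes, it gives a 31.1 kcal/mol barrier in free energy (low modes after Grimme, 1 M) above the reactant at its lowest located minimum at ωB97M-V/def2-TZVP//B3LYP-D3(BJ)/def2-SVP in the gas phase.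

That leaves the starting point. The drawing has one reactant molecule, so no second partner and no complex enter the count. The path has a starting point of its own at its reactant end. The climb comes to a 32.6 kcal/mol barrier in electronic energy above the minimum at the reactant end of the path at ωB97M-V/def2-TZVP//B3LYP-D3(BJ)/def2-SVP in the gas phase.

The step leads to `C=[N+](c1ccc(-c2cccnc2)cc1)[C-](C#N)C#N`. The step has a 7.0 kcal/mol reaction energy in electronic energy between the minima at the two ends of the path at ωB97M-V/def2-TZVP//B3LYP-D3(BJ)/def2-SVP in the gas phase. The calculation finds a -1.1 kcal/mol reaction energy in electronic energy between the minima at the two ends of the path at B3LYP-D3(BJ)/def2-SVP in the gas phase.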